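`CC(C)(c1cccc(Cl)c1)[C:7]#[CH:4].C[S:1][OH:2]>>CC(C)(c1cccc(Cl)c1)[C:7](=[CH2:4])[S@@:1](C)=[O:2]`

`CC(C)C(C)(C)[C:7]#[CH:4].C[S:1][OH:2]>>CC(C)C(C)(C)[C:7](=[CH2:4])[S@@:1](C)=[O:2]`

As drawn, from left to right, either reaction is a syn addition of a sulfenic acid to an alkyne over five centres, giving the vinyl sulfoxide.

Both reactions share the sulfenic acid partner, the terminal alkyne unit and the set of bond changes. The acid is methanesulfenic acid: S1 carries a methyl group and is singly bonded to O2, and O2 carries H2. In each alkyne, C4 bears one hydrogen and is triply bonded to C7, and C7 is bonded to a quaternary carbon that carries two methyl groups. Two bonds form, C4-H2 and C7-S1, and one breaks, O2-H2. The bond between S1 and O2 stays in place, drawn as a double bond in the products. The one changed group is the fourth substituent on the quaternary carbon. The 3-chlorophenyl member has a benzene ring there, with chlorine meta to the point of attachment, and the isopropyl member has an isopropyl group. The quaternary carbon is the neighbour of C7, and the changed group stands one bond beyond it, further off from the reacting atoms. Each product is a vinyl sulfoxide. C4 and C7 are joined by a double bond, C4 is a terminal methylene carrying the former H2, and C7 carries S1 and the quaternary carbon. S1 bears its methyl group and O2, with the same configuration at sulfur drawn in both products.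

Either member's barrier starts from the separated molecules; every barrier below is an electronic energy at B3LYP-D3(BJ)/def2-SVP; the geometries come from the gas phase for both media; which barrier is the lower is said only for gaps over 1.0 kcal/mol.

In the gas phase, the 3-chlorophenyl member has a barrier of 3.2 kcal/mol and the isopropyl member one of 7.1 kcal/mol: the two lie 3.9 kcal/mol apart, and the 3-chlorophenyl member has the lower barrier.

The 3-chlorophenyl member comes to a barrier of 6.5 kcal/mol in a conductor-like polarizable continuum model of acetonitrile, the isopropyl member to one of 9.6 kcal/mol; between the two lies a gap of 3.1 kcal/mol, the 3-chlorophenyl member being the lower.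

The change from the gas phase to the conductor-like model of acetonitrile moves the 3-chlorophenyl member's barrier by +3.3 kcal/mol and the isopropyl member's by +2.5 kcal/mol: the gap (the isopropyl member's barrier less the 3-chlorophenyl member's) goes from +3.9 kcal/mol to +3.1 kcal/mol and so moves by 0.8 kcal/mol.

Taking the counted pairs of the class together, 212 pairs of 169 reactions, a barrier's move has a median size of 2.8 kcal/mol, a gap's move one of 0.3 kcal/mol, and eight of ten gaps move by no more than 0.8 kcal/mol; the order that is called in the gas phase, in 99 pairs, stands in the conductor-like model of acetonitrile in 84, is turned round in none and is too close to call in 15; this pair is among those counted.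

As for a further pair of this class, the gap in the gas phase carries over to the conductor-like model of acetonitrile as it is, within 0.8 kcal/mol in eight cases of ten; a single barrier is another matter: its median move, 2.8 kcal/mol, is at least twice the gap's, 0.3 kcal/mol; none of these numbers says how accurate the continuum model is.

This pair's gap moves by 0.8 kcal/mol, within the allowance of 0.8 kcal/mol; the order of the two holds, with the 3-chlorophenyl member the lower in the gas phase as in the conductor-like model of acetonitrile.

How often such an estimate holds was counted on some computed cases of the class; for further cases it may hold less often.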